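On seeing `C[CH:1]=[N+:6]=[N-:5].C[C:7](C1CCC1)=[CH2:4]>>C[C@@H:1]1[N:6]=[N:5][C@@:7](C)(C2CCC2)[CH2:4]1`, the forecaster judged the alkene to be electron-rich and a poor match for a diazo partner. The step drawn here, read from left to right, is a 1,3-dipolar cycloaddition of a diazo compound to an alkene. Partner A is `C[CH:1]=[N+:6]=[N-:5]`, which bears C1, N5 and N6, and partner B is `[CH2:4]=[C:7](C)C1CCC1`, which bears C4 and C7. Read off the drawing, C1 bears a methyl group and a hydrogen, C7 bears a methyl group and a cyclobutyl ring, and C4 is a methylene end. N6 stands between C1 and N5. Two new bonds must form, C1-C4 and N5-C7, in the same step. C1-N6 drops to a single bond and C4-C7 drops to a single bond. The product is a ring of five atoms that keeps a nitrogen-nitrogen double bond.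

That mismatch should push the barrier up. The forecaster reasoned that the methyl group on C1 and the two groups on C7 would add to the barrier. These two costs should set the estimate of the barrier. For the geometry, the forecaster reasoned that C4 was unsubstituted and open to attack. The carbon-carbon bond was expected to be the tighter contact at the saddle point. N5-C7 should stay the looser contact, given the two groups on C7. The forecaster argued that two new sigma bonds would be gained at the expense of two pi bonds. The step should therefore release much energy, and the transition state should lie early with both forming bonds still extended relative to their final values.

As a convention, unless something else is named, an energy here is an electronic energy at ωB97M-V/def2-TZVP on geometries from B3LYP-D3(BJ)/def2-SVP in the gas phase and a barrier is counted from the separated molecules. The path has a single stage, and the saddle point on it carries a single imaginary frequency of 456i cm-1. The optimised saddle point has C1-C4 measuring 2.25 Å at the transition state. The forecast of 2.20 Å for C1-C4 turned out 0.05 Å too short, which counts as a hit. On the side of the terminal nitrogen, the same structure has N5-C7 measuring 2.33 Å. The forecast of 2.50 Å for N5-C7 turned out 0.17 Å too long. The closed ring then has C1-C4 measuring 1.54 Å at the product end of the path and N5-C7 measuring 1.50 Å. The imaginary mode itself is a motion of both contacts, and of the stretching of the two forming bonds in the imaginary mode, C1-C4 makes up 65%.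

Energy comes next. The cost of reaching the saddle point splits over the two partners, and the 18.0 kcal/mol of electronic energy to distort partner A, the 7.2 kcal/mol of electronic energy to distort partner B and the electronic interaction energy of -13.8 kcal/mol between them add up to the barrier of 11.4 kcal/mol in electronic energy above the separated molecules at B3LYP-D3(BJ)/def2-SVP in the gas phase. The final figure for the climb is a 15.2 kcal/mol barrier at ωB97M-V/def2-TZVP//B3LYP-D3(BJ)/def2-SVP in the gas phase, in electronic energy, above the separated molecules. The blind forecast of 17.0 kcal/mol for the barrier in electronic energy above the separated molecules at ωB97M-V/def2-TZVP//B3LYP-D3(BJ)/def2-SVP in the gas phase turned out 1.8 kcal/mol too high, which counts as a hit.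

The frontier orbitals of the separate partners offer two pairings, and the gap from the HOMO of partner B to the LUMO of partner A at B3LYP-D3(BJ)/def2-SVP, 5.4 eV, is smaller than the gap from the HOMO of partner A to the LUMO of partner B at B3LYP-D3(BJ)/def2-SVP, 6.2 eV. Charges are IAO charges and bond orders are Wiberg bond orders in the IAO basis, at B3LYP-D3(BJ)/def2-SVP. Between the partners, partner A has given up 0.06 e of charge at the transition state and partner B has taken up 0.06 e of charge at the transition state. Atom by atom, the path runs from C1 with a charge of -0.24 e at the reactant end of the path to C1 with a charge of -0.11 e at the transition state. For the alkene, the path runs from C4 with a charge of -0.33 e at the reactant end of the path to C4 with a charge of -0.31 e at the transition state. Over the whole step the calculation gives a -43.4 kcal/mol reaction energy at ωB97M-V/def2-TZVP//B3LYP-D3(BJ)/def2-SVP in the gas phase, in electronic energy, between the separate, relaxed molecules of the two sides.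

How far have the new bonds come at the saddle point? The structure has a bond order of 0.34 for C1-C4 at the transition state and a bond order of 0.26 for N5-C7. The bonds of the old framework stand at a bond order of 1.29 for C1-N6, a bond order of 1.58 for C4-C7 and a bond order of 2.26 for N6-N5. C1-C4 stands at 34% of its change in bond order, and N5-C7 stands at 27% of its change in bond order. The two forming bonds have made 31% of their change in bond order on average. The blind forecast that the transition state would be early holds: the saddle point is early.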